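Notes for later, on one cycloreversion. Start with what the forecaster had in front of it: the structures, the bonds that change, the level, the medium and the question. It had no number of the calculation, so no energy, no length and no bond order.

The step as drawn: `CCOC(=O)[C:9]1=[CH:1][C@H:8]2[C:2](=O)[O:11][C@@H:7]1[C:6](C(F)(F)F)=[CH:5]2>>O=[C:2]=[O:11].CCOC(=O)[c:9]1[cH:7][c:6](C(F)(F)F)[cH:5][cH:8][cH:1]1`.

As drawn, from left to right, this step is a retro-Diels-Alder loss of carbon dioxide from the bicyclic adduct of a 2-pyrone and an alkyne.

Read the reactant atom by atom. A six-membered carbon ring runs C1, C9, C7, C6, C5, C8 and back to C1. It has two drawn double bonds, C1-C9 and C5-C6. The ester group sits on C9 and the trifluoromethyl group on C6. Across the ring lies a bridge of two atoms: C8 carries the carbonyl carbon C2, C7 carries O11, and C2 and O11 are bonded to each other. Two bonds break, C8-C2 and C7-O11, so the bridge leaves as carbon dioxide. The six ring carbons stay behind as a benzene ring with both groups still in place. In that ring C7 stands between C6 and C9, and C8 stands between C5 and C1. Those are all the facts on the page.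

Now the forecaster's reasoning. The forecaster reasoned that the pull toward the benzene ring would be strong. It concluded that the transition state would be central. The forecaster argued that the barrier would be set by the need to start unpairing two bonds before the new ring pays anything back. Both breaking bonds should stand stretched at the transition state. The forecaster argued that breaking C7-O11 would leave partial positive character on C7, with an alkene carbon on either side of it. It reasoned that breaking C8-C2 would put the developing charge on a carbonyl carbon, a less favourable place for it. C7-O11 was therefore expected to be the longer of the two bonds at the transition state.

On to the calculation. The optimised saddle point has a single imaginary frequency of 615i cm-1. The path has a single stage.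

Then the energies, and what the step costs. Barriers are counted from the reactant at its lowest located minimum; unless something else is named they are given in electronic energy, in the gas phase, at ωB97M-V/def2-TZVP//B3LYP-D3(BJ)/def2-SVP. The overall step comes with a reaction energy of -44.7 kcal/mol in electronic energy between the separate, relaxed molecules of the two sides at ωB97M-V/def2-TZVP//B3LYP-D3(BJ)/def2-SVP in the gas phase. For the climb, the calculation gives a barrier in electronic energy above the reactant at its lowest located minimum at ωB97M-V/def2-TZVP//B3LYP-D3(BJ)/def2-SVP in the gas phase that comes to 19.3 kcal/mol. The blind forecast of 26.0 kcal/mol for the barrier in electronic energy above the reactant at its lowest located minimum at ωB97M-V/def2-TZVP//B3LYP-D3(BJ)/def2-SVP in the gas phase was 6.7 kcal/mol too high.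

What do the two breaking bonds look like at the saddle point? Take the carbon-carbon bond of the bridge, which starts from C8-C2 at 1.56 Å at the reactant end of the path. The optimised structure then has C8-C2 at 1.80 Å at the transition state. The forecast of 1.95 Å for C8-C2 was 0.15 Å too long, which counts as a hit.

The carbon-oxygen bond of the bridge starts from C7-O11 at 1.46 Å at the reactant end of the path. In the same structure the computed value is C7-O11 at 1.88 Å at the transition state. The forecast of 2.15 Å for C7-O11 was 0.27 Å too long.

Lengths done, so bonding next. The charges are IAO charges and the bond orders are of Wiberg's kind, in the IAO basis, at B3LYP-D3(BJ)/def2-SVP. The two ring bonds drawn double stand at a C5-C6 bond order of 1.66 at the transition state and a C1-C9 bond order of 1.61. Around C8 the ring has a C8-C5 bond order of 1.12 and a C8-C1 bond order of 1.14. Around C7 it has a C6-C7 bond order of 1.13 and a C7-C9 bond order of 1.14. The departing carbon dioxide unit has an O11-C2 bond order of 1.42.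

How far have the two breaking bonds come? The bond order of C8-C2 at the transition state, 0.59, is larger than that of C7-O11, 0.48. C8-C2 has made 34% of its change in bond order at the transition state. C7-O11 has made 47% of its change in bond order. On average the two breaking bonds stand at 40% of their change in bond order. The pair has a synchronicity of 0.83 at the transition state. Of the stretching of the two breaking bonds in the imaginary mode, C8-C2 makes up 50%. The blind forecast that the transition state would be central holds: this is a central transition state.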